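Let us start with what is drawn on the board, `C[NH:7][CH2:3][N:6](C)[N:4]=O`. The methylene carbon C3 carries two nitrogens. One is N7, which bears a methyl group and the hydrogen H7. The other is N6, which bears a methyl group and the nitroso nitrogen N4, itself doubly bonded to oxygen. The products are `C[N:7]=[CH2:3]` and `C/[N:6]=[NH+:4]\[O-]`. So C3-N6 breaks, N7-H7 breaks, N4-H7 forms, C3-N7 and N4-N6 each rise to a double bond, and the bond from N4 to oxygen drops to a single bond. If we count round the reacting atoms, H7, N7, C3, N6 and N4, we get a ring of five.

Before we look at any calculated value, we have a forecast made from the structures alone. The forecaster reasoned that a hydrogen handed over through a ring of five atoms would be forced into a bent and compressed arrangement, so that the step should be costly. It reasoned that the lone pair on N7 would push toward C3 while N6 departs, and that N6 would push its own lone pair into the nitroso group and make N4 ready for the proton. The forecaster expected the carbon-nitrogen cleavage to come ahead of the hydrogen transfer, since the growing iminium character at N7 should make H7 acidic only once C3-N6 has stretched. The forecaster pictured the path as two stages running through one saddle point. The forecaster judged that the transition state should be central, since the proton would be only partly handed over there.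

Now we walk the path from the reactant end. Two conventions come before anything else. On the energies, what follows is electronic energy at B3LYP-D3(BJ)/def2-SVP in the gas phase wherever nothing else is named, with each barrier counted from the minimum at the reactant end of the path. On the bonding, the bond orders are of Wiberg's kind, in the IAO basis and the charges are IAO charges.

What do the three bonds of the ring look like at our starting point on the stretch? The calculation gives this much for the molecule there: 25% into the stretch of the path in which the bonds change, the electronic energy at B3LYP-D3(BJ)/def2-SVP in the gas phase stands at 22.2 kcal/mol above the minimum at the reactant end of the path; N4-H7 is 2.16 Å long (bond order 0.04), N7-H7 is 1.02 Å long (0.85), C3-N6 is 1.82 Å long (0.67).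

From there we keep an eye on H7 and ask where it stands between its two nitrogens at the top of the profile. In the calculation, 77% into that stretch the energy stands at 38.6 kcal/mol; N4-H7 is 1.49 Å long (bond order 0.30), N7-H7 is 1.16 Å long (0.57), C3-N6 is 2.30 Å long (0.24).

That point is the saddle, and the calculation gives a barrier in electronic energy above the minimum at the reactant end of the path at B3LYP-D3(BJ)/def2-SVP in the gas phase that comes to 38.6 kcal/mol. Beside it, on the same geometries, stands a barrier in electronic energy above the minimum at the reactant end of the path at ωB97M-V/def2-TZVP//B3LYP-D3(BJ)/def2-SVP in the gas phase that comes to 43.9 kcal/mol. On the height of the barrier: the blind forecast of 42.0 kcal/mol for the barrier in electronic energy above the minimum at the reactant end of the path at B3LYP-D3(BJ)/def2-SVP in the gas phase lies 3.4 kcal/mol over the calculated value.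

Where does the saddle lie among the bond changes? On its position: the blind forecast that the transition state would be central holds: judged by how far the bond changes have come, the transition state is central.

Next comes the question of sequence. For the two bonds to H7, the calculation finds that along the path N7-H7 and N4-H7 change together. On the cleavage against the transfer: the blind forecast that C3-N6 would change before N4-H7 along the path holds: along the path N4-H7 lags behind C3-N6.

That leaves the form of the path as a whole, and on that point the forecast that the path would run in two stages does not hold: the path runs in one stage.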